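`CCC[C@H:10]1[CH2:4][C@H:1]2[CH:2]=[CH:11][C@@H:7]1[CH:9]=[CH:8]2>>CCC[CH:10]=[CH2:4].[cH:1]1[cH:2][cH:11][cH:7][cH:9][cH:8]1`

`O=C(C(F)(F)F)[C@@H:10]1[CH2:4][C@@H:1]2[CH:2]=[CH:11][C@H:7]1[CH:9]=[CH:8]2>>O=C(C(F)(F)F)[CH:10]=[CH2:4].[cH:1]1[cH:2][cH:11][cH:7][cH:9][cH:8]1`

As drawn, from left to right, either reaction is a retro-Diels-Alder loss of an alkene from a bicyclooctadiene to an arene.

The propyl member and the trifluoroacetyl member share one carbon skeleton: a bicyclic diene in which the bridgehead carbons C1 and C7 are joined by three bridges. Two bridges are the alkene units C2-C11 and C9-C8. The third is the saturated pair C4 and C10, with C4 a methylene carbon bonded to C1 and C10 a ring carbon bonded to C7. The same two bonds break in both reactions, C1-C4 and C7-C10, and the drawn equations mark none as forming between atoms that were apart. C10-C4 rises to a double bond. The six carbons C1, C2, C11, C7, C9 and C8 leave as benzene, a product common to both reactions. The one group that is changed stands on C10, a reacting atom that gives up its bond to C7 and keeps its bond to C4. The propyl member carries a propyl chain there, and the trifluoroacetyl member carries a trifluoroacetyl group, bonded through its carbonyl carbon. The second product bears that group on the new alkene: the propyl member releases a five-carbon terminal alkene, and the trifluoroacetyl member releases vinyl trifluoromethyl ketone.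

For either member a barrier is the height above the reactant at its lowest located minimum; the energies in both media rest on the geometries optimised in the gas phase; two barriers that lie 1.0 kcal/mol or less apart count as too close to call; the barriers are given in electronic energy, all of them at B3LYP-D3(BJ)/def2-SVP.

The barriers in the gas phase are 28.2 kcal/mol for the propyl member and 18.2 kcal/mol for the trifluoroacetyl member, a gap of 10.0 kcal/mol with the trifluoroacetyl member as the lower.

In a conductor-like polarizable continuum model of acetonitrile the barrier is 27.8 kcal/mol for the propyl member and 16.2 kcal/mol for the trifluoroacetyl member; the trifluoroacetyl member's is the lower by 11.6 kcal/mol.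

The barriers move by -0.4 kcal/mol for the propyl member and by -2.0 kcal/mol for the trifluoroacetyl member between the gas phase and the conductor-like model of acetonitrile; the trifluoroacetyl member's barrier less the propyl member's makes a gap of -10.0 kcal/mol before the change and of -11.6 kcal/mol after, a move of 1.6 kcal/mol.

Across 130 counted pairs of 110 reactions in this class, by size, the median move is 0.6 kcal/mol for a barrier and 0.3 kcal/mol for a gap, and eight gaps of ten move by 0.8 kcal/mol or less; of the 61 pairs with a called gap in the gas phase the order is the same in the conductor-like model of acetonitrile for 59, the other way round for none and too close to call for 2; this pair is one of those counted.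

Where a further pair of the class comes in, take the gap in the gas phase as the estimate of the gap in the conductor-like model of acetonitrile, usually to within 0.8 kcal/mol; a single barrier is another matter: its median move, 0.6 kcal/mol, is at least twice the gap's, 0.3 kcal/mol; how true the continuum model is lies outside these numbers.

This pair's gap moves by 1.6 kcal/mol, beyond the allowance of 0.8 kcal/mol; the order of the two holds, with the trifluoroacetyl member the lower in the gas phase as in the conductor-like model of acetonitrile.

How often such an estimate holds was counted on some computed cases of the class; for further cases it may hold less often.

The gas-phase barriers are better taken from ωB97M-V/def2-TZVP, which on the same geometries gives 35.1 kcal/mol for the propyl member and 26.8 kcal/mol for the trifluoroacetyl member.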